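Let us put the step on the board and read it group by group: `C[Si](C)(C)/[CH:1]=[CH:9]/[CH2:6][O:4][C:2](C(F)(F)F)=[NH:3]>>C[Si](C)(C)[C@@H:1]([CH:9]=[CH2:6])[NH:3][C:2](C(F)(F)F)=[O:4]`. C1 carries the trimethylsilyl group and is joined by a double bond to C9. C9 leads on to the methylene carbon C6, and C6 holds O4. O4 links to C2, which bears the trifluoromethyl group and a double bond to N3, and N3 carries a hydrogen. On the right-hand side, N3 sits on C1, beside the silyl group, and C9 and C6 now make a vinyl group with a methylene end. C2 has a double bond to O4.

Two bonds have to change outright: N3-C1 forms and O4-C6 breaks. C2-O4 and C6-C9 each rise to a double bond, while N3-C2 and C9-C1 each drop to a single bond. As drawn, from left to right, this step is a [3,3]-sigmatropic rearrangement of an allylic imidate to an amide (the Overman type). We located the saddle point and the minima on both sides at B3LYP-D3(BJ)/def2-SVP, and every other level here is a single point on those structures. In the calculation, the reacting atoms at the saddle point form a ring of six atoms, a chair.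

How high does this saddle point stand above the reactant? And how far does that number differ from one level to another? Before any energy, we fix the convention: barriers are counted from the reactant at its lowest located minimum; unless something else is named they are given in electronic energy, in the gas phase, at B3LYP-D3(BJ)/def2-SVP.

Now the shifts, taken one functional after the other and one basis set after the other. To begin with, set against B3LYP-D3(BJ)/def2-SVP, M06-2X/6-31G(d)//B3LYP-D3(BJ)/def2-SVP raises the barrier, counted from the reactant at its lowest located minimum, by 8.2 kcal/mol, both in electronic energy in the gas phase. With the basis set changed, set against B3LYP-D3(BJ)/def2-SVP, M06-2X/def2-TZVP//B3LYP-D3(BJ)/def2-SVP raises the barrier, counted from the reactant at its lowest located minimum, by 8.6 kcal/mol, both in electronic energy in the gas phase. Turning to the next functional, set against B3LYP-D3(BJ)/def2-SVP, ωB97X-D/6-311+G(d,p)//B3LYP-D3(BJ)/def2-SVP raises the barrier, counted from the reactant at its lowest located minimum, by 5.1 kcal/mol, both in electronic energy in the gas phase. Next on the board, set against B3LYP-D3(BJ)/def2-SVP, ωB97X-D/def2-SVP//B3LYP-D3(BJ)/def2-SVP raises the barrier, counted from the reactant at its lowest located minimum, by 7.6 kcal/mol, both in electronic energy in the gas phase. At the end of the row, set against B3LYP-D3(BJ)/def2-SVP, ωB97X-D/def2-TZVP//B3LYP-D3(BJ)/def2-SVP raises the barrier, counted from the reactant at its lowest located minimum, by 6.9 kcal/mol, both in electronic energy in the gas phase.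

What are the barriers themselves, in the same order? For this saddle point, the barrier in electronic energy above the reactant at its lowest located minimum in the gas phase, always with the saddle point and the minima on both sides as optimised at B3LYP-D3(BJ)/def2-SVP, comes to 30.1 kcal/mol at B3LYP-D3(BJ)/def2-SVP, 38.2 kcal/mol at M06-2X/6-31G(d), 38.6 kcal/mol at M06-2X/def2-TZVP, 35.2 kcal/mol at ωB97X-D/6-311+G(d,p), 37.7 kcal/mol at ωB97X-D/def2-SVP and 36.9 kcal/mol at ωB97X-D/def2-TZVP.

Now the reaction energies, from the reactant to the product, with the levels again in that order. We write down a reaction energy in electronic energy between the separate, relaxed molecules of the two sides at B3LYP-D3(BJ)/def2-SVP in the gas phase that comes to -17.9 kcal/mol. Next comes a reaction energy in electronic energy between the separate, relaxed molecules of the two sides at M06-2X/6-31G(d)//B3LYP-D3(BJ)/def2-SVP in the gas phase that comes to -13.7 kcal/mol. Beside it goes a reaction energy in electronic energy between the separate, relaxed molecules of the two sides at M06-2X/def2-TZVP//B3LYP-D3(BJ)/def2-SVP in the gas phase that comes to -13.4 kcal/mol. The row continues with a reaction energy in electronic energy between the separate, relaxed molecules of the two sides at ωB97X-D/6-311+G(d,p)//B3LYP-D3(BJ)/def2-SVP in the gas phase that comes to -17.4 kcal/mol. Then we add a reaction energy in electronic energy between the separate, relaxed molecules of the two sides at ωB97X-D/def2-SVP//B3LYP-D3(BJ)/def2-SVP in the gas phase that comes to -18.2 kcal/mol. The row ends with a reaction energy in electronic energy between the separate, relaxed molecules of the two sides at ωB97X-D/def2-TZVP//B3LYP-D3(BJ)/def2-SVP in the gas phase that comes to -16.0 kcal/mol.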